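Which bonds change in `[BH3-:9][NH3+:4].C/[N:5]=[CH:3]/c1cccc(C#N)c1>>[BH2:9][NH2:4].C[NH:5][CH2:3]c1cccc(C#N)c1`, and what happens to the barrier of this step from one kind of calculation to the other?

Two bonds have to be made, H4-N5 and H9-C3, and two have to be broken, H4-N4 and B9-H9. The step drawn here, read from left to right, is a transfer of two hydrogens from an amine borane to an imine.

Look at the amine borane on the left. B9 carries three hydrogens, H9 among them, and a formal negative charge. N4 carries three hydrogens, H4 among them, and a formal positive charge. B9 and N4 are joined directly, so the two hydrogens that leave sit on neighbouring atoms.

Now the imine. C3 and N5 are joined by a double bond. N5 carries a methyl group and no hydrogen. C3 carries one hydrogen and a benzene ring, and that six-membered ring bears a cyano group at the meta position relative to C3. The ring and the cyano group are drawn unchanged on both sides.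

H4 leaves N4 for N5, nitrogen to nitrogen. H9 leaves B9 for C3, boron to carbon. C3-N5 drops to a single bond. The boron-nitrogen bond is drawn single on both sides.

On the right stand two new molecules. In one, B9 and N4 each bear two hydrogens, and neither atom has a formal charge. The other is a secondary amine: N5 now bears the former H4 beside its methyl group, and C3 is a methylene carbon that bears the former H9 beside its old hydrogen and the ring.

Counted from the separated molecules: electronic energies, gas phase, geometries from B3LYP-D3(BJ)/def2-SVP throughout. Between B3LYP-D3(BJ)/def2-SVP and B3LYP-D3(BJ)/def2-TZVP this step's barrier moves by +4.1 kcal/mol: from 6.6 kcal/mol to 10.7 kcal/mol. That move has a median of +4.4 kcal/mol in its class (52 steps computed alike) and runs from +4.1 kcal/mol to +5.5 kcal/mol in eight of ten: this step lies at the lower edge of that span. The barrier at B3LYP-D3(BJ)/def2-SVP with the class's median added came within 1.1 kcal/mol of the barrier at B3LYP-D3(BJ)/def2-TZVP in eight of ten or more of these steps: allow for as much on a next step of the class. For this step the sum is 11.0 kcal/mol and the barrier at B3LYP-D3(BJ)/def2-TZVP 10.7 kcal/mol: 0.3 kcal/mol apart, within the allowance; with nothing added the two barriers lie 4.1 kcal/mol apart; this step is itself among the 52 steps counted.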